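`Br[C:3]([CH:2]=[CH2:8])=[CH2:5].COC(=O)[C:7](F)=[CH2:9]>>COC(=O)[C@@:7]1(F)[CH2:5][C:3](Br)=[CH:2][CH2:8][CH2:9]1`

`Br[C:3]([CH:2]=[CH2:8])=[CH2:5].COC(=O)[C:7](Br)=[CH2:9]>>COC(=O)[C@@:7]1(Br)[CH2:5][C:3](Br)=[CH:2][CH2:8][CH2:9]1`

Read from left to right, both reactions drawn here are of one class: each is a Diels-Alder reaction.

Both the fluoro member and the bromo member start from the same diene, a four-carbon chain running C5, C3, C2, C8, with a double bond at each end and a bromine on C3. Both also use the same kind of partner, an acrylate: C7 carries a methyl ester group and is double-bonded to a bare methylene end, C9. Two new bonds form in each reaction, C8-C9 and C5-C7, and they close the ring. No bond is drawn as breaking. C3-C5, C8-C2 and C9-C7 each drop to a single bond, and C2-C3 rises to a double bond. The one group that changes is the halogen on C7: fluorine in the fluoro member, bromine in the bromo member. It sits directly on a reacting atom, C7, one end of the new C5-C7 bond, and it shares that carbon with the ester group. Each product is a ring of six carbons, a cyclohexene, with the diene's bromine on a ring alkene carbon, C3. C7 is now a ring carbon carrying the ester group and its halogen.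

The numbers compared are barriers at B3LYP-D3(BJ)/def2-SVP in the gas phase; two barriers that lie 1.0 kcal/mol or less apart count as too close to call; a barrier means, for both members, the height above the separated molecules; each structure is optimised at B3LYP-D3(BJ)/def2-SVP, and the harmonic frequencies are computed on it at the same level; for the free energies every molecule counts as an ideal gas at 1 atm and 298.15 K; the free energy, unlike the electronic energy, counts that two separate molecules give up free motion to reach one saddle point.

In electronic energy the calculation gives 11.2 kcal/mol for the fluoro member and 9.3 kcal/mol for the bromo member; between the two lies a gap of 1.9 kcal/mol, the bromo member being the lower.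

In free energy the barrier is 26.2 kcal/mol for the fluoro member and 24.6 kcal/mol for the bromo member: the two lie 1.6 kcal/mol apart, and the bromo member has the lower barrier.

The barriers move by +15.0 kcal/mol for the fluoro member and by +15.3 kcal/mol for the bromo member between electronic energy and free energy: the gap (the bromo member's barrier less the fluoro member's) goes from -1.9 kcal/mol to -1.6 kcal/mol and so moves by 0.3 kcal/mol.

Across 3,505 counted pairs of 3,749 reactions in this class, a barrier's move has a median size of 15.0 kcal/mol, a gap's move one of 0.3 kcal/mol, and eight of ten gaps move by no more than 0.7 kcal/mol; the order that is called in electronic energy, in 2,051 pairs, stands in free energy in 1,832, is turned round in 1 and is too close to call in 218; this pair is among those counted.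

When a further pair of the class is taken up, carry the gap over from electronic energy to free energy unchanged and allow 0.7 kcal/mol, which covers eight cases of ten; a single barrier is another matter: its median move, 15.0 kcal/mol, is at least twice the gap's, 0.3 kcal/mol; these numbers leave aside how near the harmonic treatment comes to the truth.

Worked on this pair: a move of 0.3 kcal/mol, within the 0.7 kcal/mol that eight of ten keep; the order of the two holds, with the bromo member the lower in electronic energy as in free energy.

How often such an estimate holds was counted on some computed cases of the class; for further cases it may hold less often.

The electronic barriers are better taken from ωB97M-V/def2-TZVP, which on the same geometries gives 18.8 kcal/mol for the fluoro member and 16.7 kcal/mol for the bromo member.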